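Around the reacting atoms of `CC(=O)N(C)[C:9]1=[CH:7][C@H:8]2O[C@@H:5]1[CH:1]=[CH:4]2>>CC(=O)N(C)[C:9]#[CH:7].o1[cH:8][cH:4][cH:1][cH:5]1`, the drawing places an amide nitrogen on C9, one hydrogen on C7, and a bridging oxygen on both C5 and C8. As drawn, from left to right, this step is a retro-Diels-Alder loss of an alkyne from a 7-oxanorbornadiene to a furan. The amide nitrogen carries a methyl group and an acetyl group. The reactant is built on a six-membered carbon ring, running C5, C9, C7, C8, C4, C1, and the single oxygen spans this ring between C5 and C8. Its two carbon-carbon double bonds are C9-C7 and C4-C1, and each of C1, C4, C5 and C8 bears one hydrogen. Two bonds break: C8-C7 and C5-C9. C9-C7 rises to a triple bond, which has the amide nitrogen at C9 and hydrogen at C7 as its two end groups. The second product is a five-membered ring of C8, C4, C1, C5 and the oxygen. In this furan, drawn with two ring double bonds, C8-C4 and C1-C5 rise to double bonds, and C4-C1 drops to a single bond. One level throughout, B3LYP-D3(BJ)/def2-SVP, gas phase, geometries and harmonic frequencies included; in this class one molecule passes through the saddle point; each barrier is taken from the reactant at its lowest located minimum. The energy that vibrations keep at absolute zero, the zero-point energy, differs between starting point and saddle point: that difference is added to the electronic barrier. This step's barrier goes from 37.6 kcal/mol in electronic energy to 34.7 kcal/mol with zero-point energy: by -2.9 kcal/mol. Counted over 222 of the class's steps, the correction has a median of -2.9 kcal/mol; the middle four fifths reach from -3.4 kcal/mol to -2.3 kcal/mol; the step told here lies inside that range. With only the electronic barrier of a further step in hand: take off 2.9 kcal/mol, keep 0.6 kcal/mol as margin; at least four of five counted steps lay inside. For this step the median correction gives 34.7 kcal/mol, the computed barrier 34.7 kcal/mol: a gap of 0.0 kcal/mol, inside the margin.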